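What sits on the reacting atoms? The step as drawn is `N#C/[CH:7]=[CH:6]\[CH2:1][N:3]=[N+:2]=[N-:8]>>N#C[C@H:7]([CH:6]=[CH2:1])[N:8]=[N+:2]=[N-:3]`. On the left, C7 carries the cyano group and a hydrogen and is doubly bonded to C6. C1 is a methylene carbon between C6 and the azide group, which it holds through N3. On the right, the azide group stands on C7 through N8, beside the cyano group, and C1 is the methylene end of a vinyl group on C7.

Which bonds change? N8-C7 forms and N3-C1 breaks. C1-C6 rises to a double bond and C6-C7 drops to a single bond.

The step drawn here, read from left to right, is a [3,3]-sigmatropic shift of an allylic azide (Winstein rearrangement).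

How high is the barrier of this shift, and is there one number for it? Barriers are counted from the reactant at its lowest located minimum; unless something else is named they are given in electronic energy, in the gas phase, at ωB97M-V/def2-TZVP//B3LYP-D3(BJ)/def2-SVP. For this saddle point the calculation finds a 31.7 kcal/mol barrier in electronic energy above the reactant at its lowest located minimum at ωB97M-V/def2-TZVP//B3LYP-D3(BJ)/def2-SVP in the gas phase.

What becomes of that number when the kind of energy changes? Adding the zero-point term gives a 30.3 kcal/mol barrier in electronic energy with zero-point energy above the reactant at its lowest located minimum at ωB97M-V/def2-TZVP//B3LYP-D3(BJ)/def2-SVP in the gas phase. Next comes a 29.8 kcal/mol barrier in enthalpy above the reactant at its lowest located minimum at ωB97M-V/def2-TZVP//B3LYP-D3(BJ)/def2-SVP in the gas phase.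

The free energy of activation is the difference in Gibbs free energy between the saddle point and the reactant, the quantity that enters the rate constant of the step. The first value of this kind is a 31.9 kcal/mol barrier in free energy (harmonic, 1 atm) above the reactant at its lowest located minimum at ωB97M-V/def2-TZVP//B3LYP-D3(BJ)/def2-SVP in the gas phase. The change of standard state brings a 31.9 kcal/mol barrier in free energy (harmonic, 1 M) above the reactant at its lowest located minimum at ωB97M-V/def2-TZVP//B3LYP-D3(BJ)/def2-SVP in the gas phase. The treatment of the low modes brings a 31.1 kcal/mol barrier in free energy (low modes after Grimme, 1 atm) above the reactant at its lowest located minimum at ωB97M-V/def2-TZVP//B3LYP-D3(BJ)/def2-SVP in the gas phase. With both changes in place, the step has a 31.1 kcal/mol barrier in free energy (low modes after Grimme, 1 M) above the reactant at its lowest located minimum at ωB97M-V/def2-TZVP//B3LYP-D3(BJ)/def2-SVP in the gas phase.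

What happens when the geometries stay as they are and the level of theory changes? On the geometries optimised at B3LYP-D3(BJ)/def2-SVP, the saddle point's and those of the minima on both sides, the barrier in electronic energy above the reactant at its lowest located minimum in the gas phase comes to 29.4 kcal/mol at B3LYP-D3(BJ)/def2-SVP, 26.6 kcal/mol at B3LYP-D3(BJ)/6-31G(d), 31.6 kcal/mol at M06-2X/6-31G(d) and 31.7 kcal/mol at ωB97M-V/def2-TZVP. On one side, going from B3LYP-D3(BJ)/def2-SVP to B3LYP-D3(BJ)/6-31G(d)//B3LYP-D3(BJ)/def2-SVP, in electronic energy in the gas phase, lowers the barrier, counted from the reactant at its lowest located minimum, by 2.8 kcal/mol. On the other, going from B3LYP-D3(BJ)/def2-SVP to M06-2X/6-31G(d)//B3LYP-D3(BJ)/def2-SVP, in electronic energy in the gas phase, raises the barrier, counted from the reactant at its lowest located minimum, by 2.2 kcal/mol.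

Where does the step lead? The shift has a reaction energy in electronic energy between the minima at the two ends of the path at B3LYP-D3(BJ)/def2-SVP in the gas phase that comes to 6.9 kcal/mol. It also has a reaction energy in electronic energy between the minima at the two ends of the path at ωB97M-V/def2-TZVP//B3LYP-D3(BJ)/def2-SVP in the gas phase that comes to 4.8 kcal/mol.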